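`COC(=O)C[n:5]1[n:4][c:3](C)[o:6][c:2]1=O>>COC(=O)C[N-:5][N+:4]#[C:3]C.O=[C:2]=[O:6]`

`C[c:3]1[n:4][n:5](-c2ccc(Cl)cc2)[c:2](=O)[o:6]1>>C[C:3]#[N+:4][N-:5]c1ccc(Cl)cc1.O=[C:2]=[O:6]`

Taken from left to right as drawn, the one reaction is a loss of carbon dioxide from a 1,3,4-oxadiazol-2(3H)-one to a nitrile imine and so is the other.

The single change between the two structures is the group on N5: a (methoxycarbonyl)methyl group in the (methoxycarbonyl)methyl member, a 4-chlorophenyl group in the 4-chlorophenyl member. The left-hand side of each reaction is one molecule, a five-membered ring of C2, O6, C3, N4 and N5, with a methyl group on C3 and a carbonyl oxygen on C2. The right-hand side is two molecules: carbon dioxide, built from C2, its carbonyl oxygen and O6, and an open chain of C3, N4 and N5. The bonds C3-O6 and N5-C2 are gone on the right-hand side, and with them the ring. New on that side are the triple bond C3-N4 and a carbon-oxygen double bond, C2-O6. The chain carries a formal positive charge on N4 and a formal negative charge on N5. The changed group sits directly on N5, an atom whose bonds change, on both sides of the reaction. In the (methoxycarbonyl)methyl member a methylene carbon is the point of attachment and the ester group stands on that carbon; in the 4-chlorophenyl member a carbon of the benzene ring is the point of attachment, and the chlorine stands para to N5.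

Reaction energies are ranked with their signs, the more negative being the lower, and not ranked at 1.0 kcal/mol or less apart; the reaction energies compared come from the single level B3LYP-D3(BJ)/def2-SVP, for the gas phase; a reaction energy is, for both members, the difference between the separate, relaxed molecules of the two sides, left-hand side subtracted from right-hand side; neither kind of energy has structures of its own: structures and harmonic frequencies are those of B3LYP-D3(BJ)/def2-SVP; in the free energies the temperature is 298.15 K and each molecule is an ideal gas at 1 atm; both reactions split one molecule into two; the entropy gained with the new free motion enters only the free energy, with a minus sign.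

The reaction energies in electronic energy are 48.3 kcal/mol (the (methoxycarbonyl)methyl member) and 44.4 kcal/mol (the 4-chlorophenyl member); the 4-chlorophenyl member's reaction energy is the lower of the two, by 3.9 kcal/mol.

The (methoxycarbonyl)methyl member's reaction energy in free energy amounts to 32.6 kcal/mol, the 4-chlorophenyl member's to 28.0 kcal/mol, so that the 4-chlorophenyl member lies 4.6 kcal/mol lower.

The difference, the 4-chlorophenyl member's reaction energy less the (methoxycarbonyl)methyl member's, is what a formal exchange would cost or give: the 4-chlorophenyl member's reaction forwards together with the (methoxycarbonyl)methyl member's backwards.

As the kind of energy changes, the (methoxycarbonyl)methyl member's reaction energy shifts by -15.7 kcal/mol, the 4-chlorophenyl member's by -16.4 kcal/mol: the difference goes from -3.9 kcal/mol to -4.6 kcal/mol, a change of 0.7 kcal/mol.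

For this class the count runs over 86 pairs, which draw on 41 reactions: signs aside, the median is 16.4 kcal/mol for a reaction energy's shift and 0.3 kcal/mol for a difference's change, and 0.7 kcal/mol bounds the change in eight pairs out of ten; ranking is possible in electronic energy for 49 pairs: in free energy the ranking comes out the same in 44, opposite in none, too close to call in 5; that count includes this pair.

For one more pair from the class, take the difference in free energy to be its value in electronic energy: within 0.7 kcal/mol of that value eight times out of ten; in 44 of the 49 ranked pairs the lower member stays the same; the 0.3 kcal/mol of a difference compares with 16.4 kcal/mol for a reaction energy on its own: at least double; the counts compare one setting with the other and give no verdict on the harmonic treatment.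

For this pair the rule is off by 0.7 kcal/mol, a miss within the 0.7 kcal/mol that covers eight pairs in ten; the 4-chlorophenyl member stays the lower member, in electronic energy and in free energy.

How often such an estimate holds was counted on some computed cases of the class; for further cases it may hold less often.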